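In `[H]/N=[CH:9]/[NH:7][CH:6](C)[CH:4]=C>>[H]/N=[CH:9]/[N@@H+:7]([CH:4]=C)[CH-:6]C` the bond to make is N7-C4 and the bond to break is C6-C4. The steps classed with this one are steps that start from one molecule, taken from two public data sets and computed anew; they share one pattern of bonds with it: a carbon-nitrogen bond forms and a carbon-carbon bond breaks. For the class it counts which bonds change and which of them share an atom, nothing else in the molecule; no member has more than 10 non-hydrogen atoms.

The reactant is a neutral open chain with an amidine at one end and a vinyl group at the other. C9 carries one hydrogen, a double bond to an unlabelled imine nitrogen that has its own hydrogen, and a single bond to N7. N7 bears one hydrogen and links C9 to C6. C6 is a saturated carbon with one hydrogen and a methyl group, and its fourth bond goes to C4. C4 is the inner carbon of the vinyl group, with one hydrogen and a double bond to a terminal methylene carbon. No atom of the reactant carries a formal charge.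

The product has the vinyl group on nitrogen, held through the new N7-C4 bond. N7 now has four bonds, to its hydrogen, C9, C6 and C4, and it bears a formal positive charge; it is drawn with a defined configuration. C6 now has three bonds, to its hydrogen, its methyl group and N7, and it bears a formal negative charge, right beside the positive charge.

The two barriers told here count from the minimum at the reactant end of the path; in this class one molecule passes through the saddle point; all at B3LYP-D3(BJ)/def2-SVP in the gas phase, the geometries and harmonic frequencies too. No vibration is ever at rest; what all of them keep at absolute zero is the zero-point energy, and its change enters the barrier. A correction of -2.7 kcal/mol leads from this step's barrier of 91.5 kcal/mol in electronic energy to 88.8 kcal/mol with zero-point energy. The class is counted over 250 steps: their median correction is -2.1 kcal/mol, and four in five of them fall between -3.1 kcal/mol and -1.7 kcal/mol; the step told here lies inside that range. On a further step of the class take 2.1 kcal/mol off the electronic barrier and keep a margin of 1.0 kcal/mol: that held in at least four of five counted steps. The rule's answer for this step is 89.4 kcal/mol, the calculated barrier 88.8 kcal/mol; they part by 0.6 kcal/mol: inside the margin.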